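Which bonds have to be made and broken between the labelled atoms of `CC(=O)[N-:5][N+:7](C)=[CH2:6].C[C:1](C#N)=[CH2:4]>>CC(=O)[N:5]1[N:7](C)[CH2:6][C@@:1](C)(C#N)[CH2:4]1`, and what sits at those atoms?

As drawn, from left to right, this step is a 1,3-dipolar cycloaddition of an azomethine imine to an alkene.

Two bonds have to be made: C6-C1 forms, and N5-C4 forms. No pair of bonded atoms is parted, but two double bonds of the left side are gone: C6-N7 drops to a single bond, and C1-C4 drops to a single bond.

On the left stands the azomethine imine `[CH2:6]=[N+:7](C)[N-:5]C(C)=O`. Its N5 carries the formal negative charge and an acetyl group. Its N7 is joined to N5 and carries the formal positive charge and a methyl group, and C6 is a methylene end on N7. Beside it stands the alkene `[CH2:4]=[C:1](C)C#N`, whose C1 bears a methyl group and a cyano group and whose C4 is a methylene end.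

On the right stands one neutral molecule, `CC(=O)[N:5]1[CH2:4][C@:1](C)(C#N)[CH2:6][N:7]1C`, a five-membered ring with two adjacent nitrogen atoms. The ring runs N5, N7, C6, C1, C4 and back to N5. C1 is a stereocentre in this product, drawn as one configuration, with its methyl and cyano groups outside the ring.

The comparison is of electronic energies in the gas phase; each reaction energy is taken between the separate, relaxed molecules of the two sides; both levels are run on one set of geometries, from B3LYP-D3(BJ)/def2-SVP. At B3LYP/def2-SVP this step's reaction energy is -34.8 kcal/mol; at B3LYP-D3(BJ)/def2-SVP it is -43.8 kcal/mol; that is a shift of -9.0 kcal/mol. In this class, with 238 steps counted, the median shift is -8.8 kcal/mol, with eight of ten between -10.7 kcal/mol and -7.3 kcal/mol; this step is among those counted and lies inside that span. With a further step of this class in hand, take 8.8 kcal/mol off the value at B3LYP/def2-SVP, and the result estimates its reaction energy at B3LYP-D3(BJ)/def2-SVP, with a margin of 1.9 kcal/mol (how far the span above reaches from its median); the margin tells how well the one level can stand in for the other in this class, not how accurate either is. For this step the rule yields -34.8 kcal/mol less 8.8 kcal/mol, that is -43.6 kcal/mol, against -43.8 kcal/mol at B3LYP-D3(BJ)/def2-SVP; the difference, 0.2 kcal/mol, is inside the margin.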